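`C[C:7]([CH3:2])=[C:3](C)[CH-:5][N+:10]#[C:1]C#N>>C[C:7](=[CH2:2])/[C:3](C)=[CH:5]\[N:10]=[CH:1]\C#N`

`C[C:7]([CH3:2])=[C:3](C)[CH-:5][N+:10]#[C:1]c1ccc(Br)cc1>>C[C:7](=[CH2:2])/[C:3](C)=[CH:5]\[N:10]=[CH:1]\c1ccc(Br)cc1`

Taken from left to right as drawn, each of the two reactions is a [1,6] shift of hydrogen from a methyl group, cis to the dipole on the far carbon of the vinyl group, to the nitrile carbon of a C-vinyl nitrile ylide, giving a 2-azatriene.

One group is all that separates the two structures: C1 carries a cyano group in the cyano member and a 4-bromophenyl group in the 4-bromophenyl member. Everything else in the drawing is the same for both, and one description serves. On the left-hand side stands the ylide. C1 is triple-bonded to N10, which carries a positive charge, and N10 is joined to C5, which carries a negative charge. C5 is joined to C3, and C3 is double-bonded to C7. C7 holds two methyl groups; one of them is C2, with H2 on it. On the right-hand side stands a neutral open chain: both charges are gone, and C1 is double-bonded to N10. The new bond is H2-C1, and H2-C2 is lost. C2-C7 rises to a double bond, which leaves C2 as a methylene end. C7-C3 drops to a single bond, and C3-C5 rises to a double bond. The changed group sits directly on C1, one of the atoms whose bonds change, on both sides of the reaction; on the right-hand side H2 stands on that same carbon beside it. C2, C7, C3 and C5 lie further off along the chain.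

The four numbers rest on the structures optimised at B3LYP-D3(BJ)/def2-SVP, on which the harmonic frequencies are computed at the same level; a difference of 1.0 kcal/mol or less is too close to call; above that, the lower reaction energy is the more negative or less positive one; the four reaction energies are computed at B3LYP-D3(BJ)/def2-SVP for the gas phase; right-hand side less left-hand side, taken between the reactant and the product, each at its lowest located minimum: that is either member's reaction energy; the conditions behind a free energy are an ideal gas at 1 atm for each molecule, and 298.15 K. The reaction energies in electronic energy are -20.3 kcal/mol (the cyano member) and -25.6 kcal/mol (the 4-bromophenyl member); the 4-bromophenyl member's reaction energy is the lower of the two, by 5.3 kcal/mol. The cyano member's reaction energy in free energy amounts to -18.0 kcal/mol, the 4-bromophenyl member's to -22.2 kcal/mol: the 4-bromophenyl member is lower in reaction energy by 4.2 kcal/mol. On paper, the 4-bromophenyl member's reaction forwards and the cyano member's backwards add up to an exchange, whose energy is the 4-bromophenyl member's reaction energy less the cyano member's. As the kind of energy changes, the cyano member's reaction energy shifts by +2.3 kcal/mol, the 4-bromophenyl member's by +3.4 kcal/mol; that takes the difference from -5.3 kcal/mol to -4.2 kcal/mol: a change of 1.1 kcal/mol. Within the class (123 counted pairs from 113 reactions), a reaction energy shifts by 2.1 kcal/mol in the median, a difference by 0.5 kcal/mol (sizes only); eight in ten differences change by 1.0 kcal/mol at most; 88 pairs can be ranked in electronic energy, and in free energy the ranking is unchanged in 78, reversed in none and lost, as too close, in 10; the pairs counted for the class include this pair. If a further pair from the class is to be judged, the difference in electronic energy is kept as the estimate in free energy, with 1.0 kcal/mol either way covering eight cases out of ten; in 78 of the 88 ranked pairs the lower member stays the same; single reaction energies are shifted at least twice as much, 2.1 kcal/mol against 0.5 kcal/mol in the median; the counts compare one setting with the other and give no verdict on the harmonic treatment. This pair: a change of 1.1 kcal/mol in the difference, outside the 1.0 kcal/mol that covers eight pairs in ten; and the 4-bromophenyl member keeps the lower reaction energy from electronic energy to free energy.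

How often such an estimate holds was counted on some computed cases of the class; for further cases it may hold less often.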